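Which bonds change between which atoms in `COC(OC)/[CH:6]=[CH:4]/[CH2:5][SiH:8](C)C>>COC(OC)[C@H:6]([CH:4]=[CH2:5])[SiH:8](C)C`, and how high is the barrier of this step? The reactant `COC(/[CH:6]=[CH:4]/[CH2:5][SiH:8](C)C)OC` is an open chain with a trans double bond between C6 and C4. C6 bears one hydrogen and a dimethoxymethyl group, whose carbon is an acetal carbon with two oxygen atoms and one hydrogen. C4 bears one hydrogen and the methylene carbon C5, and C5 carries the silicon atom Si8, which bears one hydrogen and two methyl groups. The product is `C=C[C@@H](C(OC)OC)[SiH](C)C`. As drawn, from left to right, this step is a 1,3-silyl shift of an allylsilane.

The three-carbon unit C5, C4, C6 holds silicon at one end in the reactant and at the other end in the product. Si8-C5 breaks and Si8-C6 forms, so Si8 passes from the methylene end of the chain to the carbon that bears the dimethoxymethyl group. In the same step C4-C6 drops to a single bond and C5-C4 rises to a double bond. The hydrogen and the two methyl groups on silicon stay on Si8, and the acetal carbon and its two methoxy groups take part in no bond change.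

New in the product are a vinyl group, made up of C4 and the methylene end C5, and a silicon-carbon bond at C6. C6 now bears hydrogen, the dimethoxymethyl group, the vinyl group and the dimethylsilyl group, four different groups, and it is a stereocentre, drawn with one configuration; the reactant has no stereocentre.

Counted from the reactant at its lowest located minimum: electronic energies, gas phase, geometries from B3LYP-D3(BJ)/def2-SVP throughout. This step's barrier is 49.3 kcal/mol at B3LYP-D3(BJ)/def2-SVP and 47.3 kcal/mol at ωB97M-V/def2-TZVP: it moves by -2.0 kcal/mol. Of its class 135 steps are computed alike: for them that move has a median of -1.4 kcal/mol, and eight of ten lie between -2.7 kcal/mol and 0.0 kcal/mol: this step lies inside that span. For a next step of this class computed alike: add the class's median to the barrier at B3LYP-D3(BJ)/def2-SVP and allow for 1.4 kcal/mol: in eight of ten or more of these steps the sum lay that near the barrier at ωB97M-V/def2-TZVP. For this step too the sum came within the allowance: 47.9 kcal/mol, 0.6 kcal/mol from its barrier at ωB97M-V/def2-TZVP; without the median added the miss is 2.0 kcal/mol; this step is itself among the 135 steps counted.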